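Start with the frontier orbitals of the two partners: partner A is `[CH2:4]=[CH:9]/[CH:8]=[CH:1]/OC(C)=O`, which bears C1, C4, C8 and C9, and partner B is `[CH2:2]=[C:6](C)C(=O)C(F)(F)F`, which bears C2 and C6. The setting, unless another is named: electronic energy, ωB97M-V/def2-TZVP//B3LYP-D3(BJ)/def2-SVP, the gas phase, with a barrier measured from the separated molecules. The transition state computed for this step is the exo one.

Which partner gives electrons to which? For partner A, the calculation places the HOMO of partner A at -6.3 eV at B3LYP-D3(BJ)/def2-SVP and the LUMO of partner A at -1.0 eV at B3LYP-D3(BJ)/def2-SVP. Partner B has the HOMO of partner B at -7.8 eV at B3LYP-D3(BJ)/def2-SVP and the LUMO of partner B at -2.5 eV at B3LYP-D3(BJ)/def2-SVP. Pairing the filled orbital of each partner with the empty orbital of the other, the gap from the HOMO of partner B to the LUMO of partner A at B3LYP-D3(BJ)/def2-SVP, 6.8 eV, is larger than the gap from the HOMO of partner A to the LUMO of partner B at B3LYP-D3(BJ)/def2-SVP, 3.8 eV.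

Now the bonds. Drawn in full, the step is `CC(=O)O/[CH:1]=[CH:8]/[CH:9]=[CH2:4].C[C:6](C(=O)C(F)(F)F)=[CH2:2]>>CC(=O)O[C@@H:1]1[CH:8]=[CH:9][CH2:4][C@@:6](C)(C(=O)C(F)(F)F)[CH2:2]1`. As drawn, from left to right, this step is a Diels-Alder reaction.

What must change in the drawing? C1-C2 and C4-C6 form. C4-C9, C8-C1 and C6-C2 drop to a single bond, and C9-C8 rises to a double bond. The product is a six-membered ring. C1 carries an acetoxy group, while C6 bears a methyl group and the trifluoroacetyl group. C2 and C4 are methylene ends.

How long are the new bonds at the saddle point? The optimised structure, with a single imaginary frequency of 470i cm-1, has lengths of 2.53 Å for C4-C6 and 2.05 Å for C1-C2 at the transition state. The finished ring has C4-C6 at 1.56 Å at the product end of the path and C1-C2 at 1.55 Å.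

How far has each bond come, and which way has charge moved? By bond order is meant the Wiberg bond order in the IAO basis, by charge the IAO charge, at B3LYP-D3(BJ)/def2-SVP. C4-C6 stands at 24% of its change in bond order at the transition state, and C1-C2 stands at 46% of its change in bond order. On average the two forming bonds stand at 35% of their change in bond order, and this is an early transition state. Partner A has given up 0.13 e of charge at the transition state, and partner B has taken up 0.13 e of charge at the transition state.

Do the two bonds change in a single sweep, and in what sequence? Here along the path the bonds change in one stage, and along the path C1-C2 changes before C4-C6.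

How high is the climb? The calculation arrives at a barrier of 19.3 kcal/mol at ωB97M-V/def2-TZVP//B3LYP-D3(BJ)/def2-SVP in the gas phase, in electronic energy, above the separated molecules.

What does bending each partner into shape cost, and what does their contact return? At the smaller basis, the 22.4 kcal/mol of electronic energy to distort partner A, the 12.1 kcal/mol of electronic energy to distort partner B and the electronic interaction energy of -22.9 kcal/mol between them add up to the barrier of 11.6 kcal/mol in electronic energy above the separated molecules at B3LYP-D3(BJ)/def2-SVP in the gas phase.

Where does the step end? The path closes with a -43.4 kcal/mol reaction energy at ωB97M-V/def2-TZVP//B3LYP-D3(BJ)/def2-SVP in the gas phase, in electronic energy, between the separate, relaxed molecules of the two sides.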